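The forecaster saw the drawn reaction, `C1CC1[C:6]([CH:2]=[CH2:8])=[CH2:3].FC(F)[CH:9]=[O:4]>>FC(F)[C@H:9]1[CH2:3][C:6](C2CC2)=[CH:2][CH2:8][O:4]1`, and the bonds that change. It saw the level and the medium as well, and it saw no number of the calculation.

As drawn, from left to right, this step is a hetero-Diels-Alder reaction of a diene with a heterodienophile.

Partner A is `[CH2:8]=[CH:2][C:6](=[CH2:3])C1CC1`, which bears C2, C3, C6 and C8, and partner B is `[O:4]=[CH:9]C(F)F`, which bears O4 and C9.

Read off the drawing, C3 and C8 are the two methylene ends of partner A, and C6 carries the cyclopropyl group. C9 is the carbonyl carbon of partner B, it carries the difluoromethyl group, and O4 is its carbonyl oxygen. Two bonds form, C3-C9 and C8-O4. In the drawn product C6-C2 rises to a double bond, while C3-C6, C2-C8 and C9-O4 each drop to a single bond. The drawn product is a six-membered ring that holds O4.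

The forecaster reasoned that the cyclopropyl group would raise the highest occupied orbital of the diene and polarise its electron density toward C3. It reasoned that the difluoromethyl group would make C9 strongly electrophilic and lower the empty orbital of the carbonyl. The forecaster expected the carbon-carbon bond between C3 and C9 to be well advanced at the transition state, with a definite guess for its length. It expected the carbon-oxygen bond between C8 and O4 to be still long. The forecaster reasoned that O4 would bond late because it is the nucleophilic end of the carbonyl and that C8 would be the less nucleophilic terminus. The forecaster concluded that the transition state would be early since the oxygen bond would scarcely have begun. The forecaster assumed that the gas phase and the absence of a Lewis acid would keep the barrier up; the forecaster judged that the fluorinated carbonyl and the donor diene would soften it somewhat.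

The account of the calculation opens with the height of the step. The setting, unless another is named: electronic energy, PBE0-D3(BJ)/def2-SVP//B3LYP-D3(BJ)/def2-SVP, the gas phase, with a barrier measured from the separated molecules. This step's numbers are for its exo transition state. For this step the calculation gives a barrier of 8.4 kcal/mol at PBE0-D3(BJ)/def2-SVP//B3LYP-D3(BJ)/def2-SVP in the gas phase, in electronic energy, above the separated molecules. The blind forecast of 22.0 kcal/mol for the barrier in electronic energy above the separated molecules at PBE0-D3(BJ)/def2-SVP//B3LYP-D3(BJ)/def2-SVP in the gas phase came out 13.6 kcal/mol too high.

The saddle point carries a single imaginary frequency of 503i cm-1, and the path runs in one stage. The whole step comes to a -44.6 kcal/mol reaction energy at PBE0-D3(BJ)/def2-SVP//B3LYP-D3(BJ)/def2-SVP in the gas phase, in electronic energy, between the separate, relaxed molecules of the two sides.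

Now the geometry of the forming bonds. The optimised path has C3-C9 measuring 1.55 Å at the product end of the path and C3-C9 measuring 2.00 Å at the transition state. The forecast of 2.05 Å for C3-C9 came out 0.05 Å too long, which counts as a hit. For the carbon-oxygen bond the path has C8-O4 measuring 1.42 Å at the product end of the path and C8-O4 measuring 2.16 Å at the transition state. The forecast of 2.55 Å for C8-O4 came out 0.39 Å too long.

Among the frontier orbitals of the two partners, the gap from the HOMO of partner A to the LUMO of partner B at B3LYP-D3(BJ)/def2-SVP, 4.4 eV, is smaller than the gap from the HOMO of partner B to the LUMO of partner A at B3LYP-D3(BJ)/def2-SVP, 7.1 eV.

For what comes now, the charges are IAO charges and the bond orders are of Wiberg's kind, in the IAO basis, at B3LYP-D3(BJ)/def2-SVP. Partner A has given up 0.28 e of charge at the transition state, and partner B has taken up 0.28 e of charge at the transition state. The carbonyl carbon carries 0.24 e on C9 at the reactant end of the path and then 0.13 e on C9 at the transition state. The carbonyl oxygen carries -0.35 e on O4 at the reactant end of the path and then -0.46 e on O4 at the transition state.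

Inside the carbon chain of partner A the saddle point shows C6-C2 with a bond order of 1.33, C3-C6 with a bond order of 1.37 and C2-C8 with a bond order of 1.56. The carbonyl of partner B shows C9-O4 with a bond order of 1.46. The two forming bonds stand at C3-C9 with a bond order of 0.49 and C8-O4 with a bond order of 0.28, and the calculation assigns the step a synchronicity of 0.74 at the transition state. C3-C9 has covered 49% of the way to its product bond order at the transition state, and C8-O4 has covered 29% of the way to its product bond order. On average the two forming bonds stand at 39% of their change in bond order. The blind forecast that the transition state would be early holds: the transition state is early. This step's barrier is better taken from ωB97M-V/def2-TZVP, which on the same geometries gives 16.9 kcal/mol. For steps much like this one ωB97M-V/def2-TZVP puts the reaction energy about 10 kcal/mol higher than PBE0-D3(BJ)/def2-SVP does, which would make it about -35 kcal/mol for this step.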